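Reading `C/[N:7]=[N+:8](\C)[N-:5]C(=O)C(F)(F)F.C/[CH:6]=[CH:2]/CC#N>>C[N:7]1[N:8](C)[N:5](C(=O)C(F)(F)F)[C@H:2](CC#N)[C@H:6]1C` from the left, the left partner is a chain of three nitrogen atoms, N7, N8 and N5. N7 carries a methyl group and is drawn with a double bond to N8. N8, the centre of the chain, carries a second methyl group and the formal positive charge. N5 carries the formal negative charge and is bonded to the carbonyl carbon of a trifluoroacetyl group, whose three fluorine atoms are bonded to the carbon next to that carbonyl. The ends of the chain are therefore N7 and N5, and each bears one substituent. The right partner has a single reactive site, the trans double bond between C6 and C2. C6 carries a methyl group and one hydrogen. C2 carries one hydrogen and a methylene group, and that methylene group bears the cyano group. Both alkene carbons therefore have one hydrogen and one carbon substituent.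

The product as drawn answers the question of which end meets which: the new bonds are N7-C6 and N5-C2. The alkene carbon with the methyl group is thus joined to the nitrogen with the methyl group, and the carbon with the cyanomethyl arm to the nitrogen with the trifluoroacetyl group. The product contains a saturated ring of five atoms, three nitrogens in a row and two carbons. All three nitrogens are neutral as drawn, each with three single bonds, and C2 and C6 are stereocentres. Every atom of both partners appears in the product. The transition state is exo, and at it the reacting atoms form a ring of five atoms.

Each number in a solvent rests on single points at the gas-phase geometries, in electronic energy at B3LYP-D3(BJ)/def2-SVP, and is set against the gas phase; the barrier is counted from the complex of the two partners; up to 0.5 kcal/mol counts as about the same. For this step the calculation finds a barrier of 15.8 kcal/mol in the gas phase. Acetonitrile raises the barrier by 0.4 kcal/mol in the conductor-like model and raises it by 0.5 kcal/mol in SMD: both count as about the same as in the gas phase. Toluene raises the barrier by 0.2 kcal/mol in the conductor-like model and raises it by 0.2 kcal/mol in SMD: both count as about the same as in the gas phase. Acetonitrile and toluene leave the barrier about where the other does, 0.2 kcal/mol apart, both in the conductor-like model. The charges are IAO charges. The labelled atoms are the chain nitrogens N5, N7 and N8 and the alkene carbons C2 and C6; at them N7-C6 and N5-C2 form, N7-N8 drops to a single bond and C6-C2 drops to a single bond. At the transition state the labelled atoms bear 0.35 e less charge, signs aside, than at the reactant end of the path. In every 100 steps computed alike whose labelled atoms bear over 0.10 e less charge, signs aside, at the transition state, acetonitrile in the conductor-like model lowers the barrier in 31, raises it in 34 and leaves it about the same in 35: this step belongs to the 35 with about the same barrier; in SMD acetonitrile leaves this step's barrier about the same.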